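`CCC(=O)/[CH:3]=[CH:8]/[CH2:1][SiH2:5]C>>CCC(=O)[C@H:3]([CH:8]=[CH2:1])[SiH2:5]C`

`C[SiH2:5][CH2:1]/[CH:8]=[CH:3]/c1ccc(F)cc1>>C[SiH2:5][C@H:3](c1ccc(F)cc1)[CH:8]=[CH2:1]`

The two reactions shown share their class: either one, taken from left to right as drawn, is a 1,3-silyl shift of an allylsilane.

Both reactions share the three-carbon chain C1, C8 and C3, and the silicon atom Si5, which bears one methyl group and two hydrogens. On the left-hand side of each reaction, Si5 is bonded to the methylene carbon C1, C1 is singly bonded to C8, and C8 is doubly bonded to C3. On the right-hand side, Si5 is bonded to C3, and C1 and C8 form a vinyl group, with C1 as its terminal methylene carbon and C8 joined to C3. The bond Si5-C3 is new on the right-hand side, and Si5-C1 is gone. C1-C8 rises to a double bond, and C8-C3 drops to a single bond. The one group changed between the reactions stands on C3: a propanoyl group, joined through its carbonyl carbon, in the propanoyl member, and a 4-fluorophenyl group, joined through a ring carbon, in the 4-fluorophenyl member. On both sides, the group is therefore on an atom whose bonds change. On the left-hand side, C3 is the end of the double bond opposite C1; on the right-hand side, C3 carries Si5 as well as the group.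

Lower means further towards the negative; at 1.0 kcal/mol or less apart, two reaction energies are too close to call; the level B3LYP-D3(BJ)/def2-SVP and electronic energy are common to the four reaction energies; structures are not part of the comparison: reactants and products are the gas-phase ones in both media; either member's reaction energy is a difference between the reactant and the product, each at its lowest located minimum: right-hand side less left-hand side.

The propanoyl member's reaction energy in the gas phase amounts to 3.1 kcal/mol, the 4-fluorophenyl member's to 6.2 kcal/mol; the difference comes to 3.1 kcal/mol, and the lower value belongs to the propanoyl member.

The reaction energies in a conductor-like polarizable continuum model of toluene are 3.5 kcal/mol (the propanoyl member) and 6.1 kcal/mol (the 4-fluorophenyl member); the two differ by 2.6 kcal/mol, with the propanoyl member the lower.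

On paper, the 4-fluorophenyl member's reaction forwards and the propanoyl member's backwards add up to an exchange, whose energy is the 4-fluorophenyl member's reaction energy less the propanoyl member's.

The propanoyl member's reaction energy shifts by +0.4 kcal/mol between the gas phase and the conductor-like model of toluene; the 4-fluorophenyl member's shifts by -0.1 kcal/mol; the difference between the two changes by 0.5 kcal/mol, from +3.1 kcal/mol to +2.6 kcal/mol.

In this class, where 241 pairs of 183 reactions are counted, signs aside, the median is 0.1 kcal/mol for a reaction energy's shift and 0.1 kcal/mol for a difference's change, and 0.3 kcal/mol bounds the change in eight pairs out of ten; for the 133 pairs that can be ranked in the gas phase, the ranking in the conductor-like model of toluene is the same in 127, reversed in none and too close to call in 6; that count includes this pair.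

On a further pair from this class, the difference in the conductor-like model of toluene can be put equal to the one in the gas phase, a rule that is off by 0.3 kcal/mol or less eight times out of ten; the ranking is kept in 127 of 133 ranked pairs; single reaction energies are shifted no more than differences in this class: 0.1 kcal/mol against 0.1 kcal/mol in the median; what is measured is the change of medium, not the error of the continuum model.

Carried over unchanged, this pair's difference would be off by 0.5 kcal/mol, outside the 0.3 kcal/mol allowed; and the propanoyl member keeps the lower reaction energy from the gas phase to the conductor-like model of toluene.

How often such an estimate holds was counted on some computed cases of the class; for further cases it may hold less often.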